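Let us start at the board with the two molecules as drawn. On the left stands `CO[B:2]([CH2:4]/[CH:5]=[CH:8]/Cl)OC`: boron B2 carries two methoxy groups and the methylene carbon C4, C4 is joined to C5, C5 is double-bonded to C8, and C8 carries a chlorine atom. Its partner is `[O:3]=[CH:1]C(F)F`: the carbonyl carbon C1 bears a hydrogen and a difluoromethyl group and is double-bonded to the oxygen O3. On the right stands `[CH2:4]=[CH:5][C@H:8](Cl)[C@@H:1]([O:3][B:2](OC)OC)C(F)F`: O3 is bonded to boron, C1 is joined to C8, C8 still holds the chlorine, and C5 and C4 make up a terminal vinyl group.

As drawn, from left to right, this step is an allylboration of an aldehyde.

Reading across the drawings, C8-C1 forms, B2-O3 forms and C4-B2 breaks. C5-C4 rises to a double bond, while C8-C5 and O3-C1 each drop to a single bond.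

That leaves us with some questions to write up. Where along the path does the transition state lie? How high does it stand? What do the bonds look like there? And do they change together or one after the other?

Two conventions go up beside the drawings before we take any readings. The level is B3LYP-D3(BJ)/def2-SVP in the gas phase and the energies are given in electronic energy, unless something else is named; a barrier is counted from the complex of the two partners. Bond orders are Wiberg bond orders in the IAO basis.

We now take the bonds that form or break, C8-C1, B2-O3 and C4-B2, and read them off at points of the path, with the energy beside them. At 3% of the stretch of the path in which the bonds change the electronic energy at B3LYP-D3(BJ)/def2-SVP in the gas phase is 4.1 kcal/mol above the complex of the two partners, with C8-C1 at 2.73 Å (bond order 0.05), B2-O3 at 2.23 Å (0.14), C4-B2 at 1.61 Å (0.90).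

Next we move along to the saddle point that we asked about. The transition state comes at 42% of the stretch of the path in which the bonds change, and judged by how far the bond changes have come, the transition state is early. At this saddle point B2, C4, C5, C8, C1 and O3 form a ring of six atoms, a chair. What do the bonds look like in that ring? At 42% of the stretch of the path in which the bonds change the electronic energy at B3LYP-D3(BJ)/def2-SVP in the gas phase is 11.3 kcal/mol above the complex of the two partners, with C8-C1 at 2.35 Å (bond order 0.26), B2-O3 at 1.63 Å (0.59), C4-B2 at 1.72 Å (0.69).

For the height of this saddle point the calculation gives a barrier in electronic energy above the complex of the two partners at B3LYP-D3(BJ)/def2-SVP in the gas phase that comes to 11.3 kcal/mol. Beside that figure stands a barrier in electronic energy above the complex of the two partners at ωB97M-V/def2-TZVP//B3LYP-D3(BJ)/def2-SVP in the gas phase that comes to 15.5 kcal/mol.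

Now we set the new bond to oxygen against the other two at the saddle point. B2-O3 is further along than C8-C1 at the transition state, and B2-O3 is further along than C4-B2 at the transition state.

The question of sequence remains, and for that we look at the stretch as a whole. Along the path the bonds change in one stage, and along the path C8-C1 and C4-B2 change together. We mark each bond on the board in turn: C8-C1 reaches half of its change at 55% of the stretch of the path in which the bonds change, C4-B2 reaches half of its change at 57% of that stretch, and B2-O3 reaches half of its change at 39% of that stretch.

We go on along the path and read the same three bonds at another point. At 97% of the stretch of the path in which the bonds change the electronic energy at B3LYP-D3(BJ)/def2-SVP in the gas phase is 22.2 kcal/mol below the complex of the two partners, with C8-C1 at 1.60 Å (bond order 0.92), B2-O3 at 1.39 Å (1.03), C4-B2 at 2.42 Å (0.09). At 97% of that stretch the path is not yet at its end: the energy there lies 14.5 kcal/mol above the minimum at the product end of the path. The step as a whole has a reaction energy of -36.7 kcal/mol in electronic energy between the minima at the two ends of the path at B3LYP-D3(BJ)/def2-SVP in the gas phase.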